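`C/[CH:6]=[CH:7]/[CH2:2][O:5]/[CH:8]=[CH:3]/c1ccc(Cl)cc1`

One bond to be made, C3-C6, and one to be broken, O5-C2, define the step `C/[CH:6]=[CH:7]/[CH2:2][O:5]/[CH:8]=[CH:3]/c1ccc(Cl)cc1>>C[C@@H:6]([CH:7]=[CH2:2])[C@H:3](c1ccc(Cl)cc1)[CH:8]=[O:5]`. As drawn, from left to right, this step is a Claisen-type [3,3]-sigmatropic rearrangement of an allyl vinyl or allyl aryl ether, sulfide or amine. In the drawn reactant, O5 links C2 of a four-carbon chain to C8 of a vinyl unit. C3, the other end of that vinyl unit, bears the chlorophenyl ring, and C6 bears the methyl group. C8-O5 rises to a double bond and C2-C7 rises to a double bond, while C3-C8 drops to a single bond and C7-C6 drops to a single bond. C8 ends as an aldehyde carbon and C2 as a methylene end, and the new bond joins two stereocentres of the drawn product. At the saddle point, the reacting atoms form a ring of six atoms in a boat shape.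

The saddle point and the minima on both sides were optimised at B3LYP-D3(BJ)/def2-SVP in the gas phase, and every other level named below is a single point on those structures. How high is the barrier at each level? What does each change of level do to the number? What becomes of the reaction energy? Unless something else is named, an energy here is an electronic energy at B3LYP-D3(BJ)/def2-SVP in the gas phase and a barrier is counted from the reactant at its lowest located minimum.

The series opens with two levels from the same family as the geometry's own. Going from B3LYP-D3(BJ)/def2-SVP to B3LYP/6-31G(d)//B3LYP-D3(BJ)/def2-SVP, in electronic energy in the gas phase, raises the barrier, counted from the reactant at its lowest located minimum, by 3.8 kcal/mol. Going from B3LYP-D3(BJ)/def2-SVP to B3LYP-D3(BJ)/def2-TZVP//B3LYP-D3(BJ)/def2-SVP, in electronic energy in the gas phase, lowers the barrier, counted from the reactant at its lowest located minimum, by 1.8 kcal/mol. The next two levels share another functional and differ in basis set. Going from B3LYP-D3(BJ)/def2-SVP to M06-2X/6-31G(d)//B3LYP-D3(BJ)/def2-SVP, in electronic energy in the gas phase, raises the barrier, counted from the reactant at its lowest located minimum, by 9.5 kcal/mol. Going from B3LYP-D3(BJ)/def2-SVP to M06-2X/def2-TZVP//B3LYP-D3(BJ)/def2-SVP, in electronic energy in the gas phase, raises the barrier, counted from the reactant at its lowest located minimum, by 8.8 kcal/mol. One further level closes the series. Going from B3LYP-D3(BJ)/def2-SVP to ωB97X-D/6-311+G(d,p)//B3LYP-D3(BJ)/def2-SVP, in electronic energy in the gas phase, raises the barrier, counted from the reactant at its lowest located minimum, by 5.0 kcal/mol.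

The barriers themselves now stand in the same order of levels. Keeping the structures of the saddle point and of the minima on both sides as B3LYP-D3(BJ)/def2-SVP gave them, the barrier in electronic energy above the reactant at its lowest located minimum in the gas phase is 26.8 kcal/mol at B3LYP-D3(BJ)/def2-SVP, 30.6 kcal/mol at B3LYP/6-31G(d), 25.0 kcal/mol at B3LYP-D3(BJ)/def2-TZVP, 36.3 kcal/mol at M06-2X/6-31G(d), 35.6 kcal/mol at M06-2X/def2-TZVP and 31.8 kcal/mol at ωB97X-D/6-311+G(d,p).

Now the reaction energies, in that order again. The geometry's own level yields a reaction energy that comes to -10.6 kcal/mol in electronic energy between the reactant and the product, each at its lowest located minimum at B3LYP-D3(BJ)/def2-SVP in the gas phase. The first single point yields a reaction energy that comes to -6.9 kcal/mol in electronic energy between the reactant and the product, each at its lowest located minimum at B3LYP/6-31G(d)//B3LYP-D3(BJ)/def2-SVP in the gas phase. Next comes a reaction energy that comes to -10.7 kcal/mol in electronic energy between the reactant and the product, each at its lowest located minimum at B3LYP-D3(BJ)/def2-TZVP//B3LYP-D3(BJ)/def2-SVP in the gas phase. The following entry is a reaction energy that comes to -11.1 kcal/mol in electronic energy between the reactant and the product, each at its lowest located minimum at M06-2X/6-31G(d)//B3LYP-D3(BJ)/def2-SVP in the gas phase. After it stands a reaction energy that comes to -10.4 kcal/mol in electronic energy between the reactant and the product, each at its lowest located minimum at M06-2X/def2-TZVP//B3LYP-D3(BJ)/def2-SVP in the gas phase. The series closes with a reaction energy that comes to -15.0 kcal/mol in electronic energy between the reactant and the product, each at its lowest located minimum at ωB97X-D/6-311+G(d,p)//B3LYP-D3(BJ)/def2-SVP in the gas phase.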